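Begin with what the forecaster could see. It saw the structures, the bonds that change, the level, the medium and what was asked, and it saw no number of the calculation. You start from the same place, with the step as drawn: `CC(=O)[N-:9]/[N+:7](C)=[N:1]/C(F)(F)F.FC(F)(F)[C:2]#[CH:3]>>CC(=O)[N:9]1[N:7](C)[N:1](C(F)(F)F)[C:2](C(F)(F)F)=[CH:3]1`.

As drawn, from left to right, this step is a 1,3-dipolar cycloaddition of an azimine to an alkyne.

Partner A is `CC(=O)[N-:9]/[N+:7](C)=[N:1]/C(F)(F)F`, which bears N1, N7 and N9, and partner B is `[CH:3]#[C:2]C(F)(F)F`, which bears C2 and C3.

Now read the labels. N9 carries the acetyl group and the formal negative charge, N7 carries the methyl group and the formal positive charge, and N1 carries a trifluoromethyl group. C3 is the terminal alkyne carbon with its hydrogen, and C2 carries the second trifluoromethyl group. Two bonds form, N1-C2 and N9-C3, and a ring of five atoms closes.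

What can you make of that with no computer? The forecaster reasoned that N9 should be the nucleophilic end of the dipole because it bears the negative charge. It reasoned that C3 should be the carbon a nucleophile prefers, since attack there would put negative character on C2 beside the trifluoromethyl group. The forecaster judged N1 to be the less nucleophilic terminus. The forecaster expected N9-C3 to be the shorter contact at the transition state and N1-C2 noticeably longer. It reasoned that N1-C2 should be the long contact because it would join two atoms with trifluoromethyl groups.

And the barrier? The forecaster thought the azimine should be a reactive dipole because it would be poorly stabilised. It reasoned that both partners would be electron-poor, so the frontier-orbital match should be mediocre. The forecaster inferred its figure for the climb above the complex of the two partners from these two thoughts. The forecaster judged the transition state central because one bond should be fairly advanced and the other still long.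

Now open the calculation. Which contact do you look at first? Start at the acetyl end of the dipole, where the optimised structure has N9-C3 at 2.11 Å at the transition state. The forecast of 2.12 Å for N9-C3 came out 0.01 Å too long, which counts as a hit.

Move to the other terminus, and you find N1-C2 at 2.24 Å. The forecast of 2.40 Å for N1-C2 came out 0.16 Å too long.

For scale, the closed ring has N9-C3 at 1.40 Å at the product end of the path and N1-C2 at 1.45 Å.

How far have the bonds come? Bond orders are Wiberg bond orders in the IAO basis and charges are IAO charges, at B3LYP-D3(BJ)/def2-SVP. The bond order of N1-C2 at the transition state, 0.28, and that of N9-C3, 0.33, are about the same. The alkyne unit shows a bond order of 2.49 for C2-C3 at the transition state, and the dipole shows a bond order of 1.29 for N1-N7 and a bond order of 1.33 for N9-N7. Counted against the whole change, N9-C3 has made 30% of its change in bond order, and N1-C2 has made 29% of its change in bond order. On average the two forming bonds stand at 29% of their change in bond order. At the transition state, N9-C3 and N1-C2 are about equally far along. The optimised structure carries a synchronicity of 0.98 at the transition state. The blind forecast that the transition state would be central does not hold: the transition state is early.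

What about the path as a whole? The path runs in one stage.

That leaves the energy. What follows is electronic energy at B3LYP-D3(BJ)/def2-TZVP on geometries from B3LYP-D3(BJ)/def2-SVP in the gas phase wherever nothing else is named, with each barrier counted from the complex of the two partners.

What does it cost to bend each partner into place? The electronic distortion energy of partner A at B3LYP-D3(BJ)/def2-SVP in the gas phase, 13.3 kcal/mol, is larger than that of partner B, 9.4 kcal/mol. Against that stands an electronic interaction energy of -17.0 kcal/mol between the two distorted partners at the transition state at B3LYP-D3(BJ)/def2-SVP in the gas phase.

Across the whole step you get a -52.8 kcal/mol reaction energy in electronic energy between the minima at the two ends of the path at B3LYP-D3(BJ)/def2-TZVP//B3LYP-D3(BJ)/def2-SVP in the gas phase.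

Measured from the separated molecules, the climb comes out as a barrier of 5.6 kcal/mol in electronic energy above the separated molecules at B3LYP-D3(BJ)/def2-SVP in the gas phase.

Counted from the complex of the two partners, the step has a barrier of 19.0 kcal/mol in electronic energy above the complex of the two partners at B3LYP-D3(BJ)/def2-TZVP//B3LYP-D3(BJ)/def2-SVP in the gas phase. The blind forecast of 18.0 kcal/mol for the barrier in electronic energy above the complex of the two partners at B3LYP-D3(BJ)/def2-TZVP//B3LYP-D3(BJ)/def2-SVP in the gas phase came out 1.0 kcal/mol too low, which counts as a hit.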